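Start with what is drawn. The reactant `C[CH:6]([CH3:7])[CH2:1]C(C)(N)[CH:9]=[O:3]` carries an aldehyde group, C9 with its oxygen O3, on a quaternary carbon that also bears an amino group and a methyl group. The fourth arm of that quaternary carbon is the methylene C1, and C1 is bonded to C6, a carbon with two methyl groups on it. One of those methyl carbons is C7, and the hydrogen that matters, H7, sits on it. With labels the reactant is `CC(N)([CH:9]=[O:3])[CH2:1][CH:6](C)[CH3:7]`.

The products are `CC1(N)[CH2:1][CH:9]1[OH:3]` and `[CH2:7]=[CH:6]C`. To get there, C1-C9 forms and closes a three-membered ring made of C1, C9 and the quaternary carbon. O3-H7 forms and makes the hydroxyl group. C6-C1 breaks and sets the three-carbon piece free. C7-H7 breaks. C6-C7 rises to a double bond, and C9-O3 drops to a single bond. The amino group and the methyl group on the quaternary carbon are drawn unchanged on both sides.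

What would one expect from these structures alone? The forecaster reasoned that the hydrogen could reach the oxygen comfortably through the chain. It therefore expected O3-H7 to change before C6-C1. The forecaster pictured a hydrogen-transfer stage and then a carbon-shift stage, so that the path would run in two stages over one saddle. The forecaster judged the product pair to gain only some stabilisation from the new alkene against the cost of the small ring, so the transition state should be central. For the barrier, the forecaster argued that breaking a methyl carbon-hydrogen bond without help, making a three-membered ring and arranging many atoms at once should each add to the cost.

Now the path itself, from the reactant end. Two conventions come in here: the level is B3LYP-D3(BJ)/def2-SVP in the gas phase and the energies are given in electronic energy, unless something else is named; a barrier is counted from the minimum at the reactant end of the path. Also, by bond order is meant the Wiberg bond order in the IAO basis, by charge the IAO charge.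

At the start of the stretch the things to look at are how close C1 already stands to C9, and how close H7 stands to O3. In the calculation, 3% into the stretch of the path in which the bonds change, the electronic energy at B3LYP-D3(BJ)/def2-SVP in the gas phase stands at 37.9 kcal/mol above the minimum at the reactant end of the path; C1-C9 is 2.22 Å long (bond order 0.08), O3-H7 is 1.90 Å long (0.03), C6-C1 is 1.82 Å long (0.92), C7-H7 is 1.10 Å long (0.92).

The next place to stop is the top of the path. There the reacting atoms form a ring of six atoms. The question is where each of the four bonds stands at that moment. At this point, 69% into that stretch the energy stands at 79.2 kcal/mol; C1-C9 is 1.82 Å long (bond order 0.56), O3-H7 is 1.35 Å long (0.32), C6-C1 is 2.41 Å long (0.33), C7-H7 is 1.25 Å long (0.56).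

How high is the climb? The path has a 79.2 kcal/mol barrier in electronic energy above the minimum at the reactant end of the path at B3LYP-D3(BJ)/def2-SVP in the gas phase. On the same geometries the second level yields an 85.5 kcal/mol barrier in electronic energy above the minimum at the reactant end of the path at ωB97M-V/def2-TZVP//B3LYP-D3(BJ)/def2-SVP in the gas phase. As for the height, the blind forecast of 58.0 kcal/mol for the barrier in electronic energy above the minimum at the reactant end of the path at B3LYP-D3(BJ)/def2-SVP in the gas phase came out 21.2 kcal/mol too low.

Where on the path does the top lie? The blind forecast that the transition state would be central holds: judged by how far the bond changes have come, the transition state is central.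

Does the path fall into separate parts? Regarding its shape, the forecast that the path would run in two stages does not hold: the path has a single stage.

That leaves the sequence of hydrogen transfer and carbon-carbon cleavage. The forecast that O3-H7 would change before C6-C1 along the path has the numbers leaning against it: they put C6-C1 ahead, though not by enough on every measure for a firm call.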